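A: Start with what is drawn. The reactant is `N=[C:6]=[N:1][C:3](=O)[NH2:7]`. N1 is the atom in the middle: on one side it carries C6, the central carbon of the cumulated unit that ends in an unlabelled imine nitrogen, and on the other side it carries C3, a carbonyl carbon. C3 also bears the amino group N7.

B: And the product?

A: `[H]/N=[C:6](\[N:1]=[C:3]=O)[NH2:7]`. The amino group now sits on C6. N7-C6 forms and C3-N7 breaks. C3 keeps its oxygen and is drawn doubly bonded to N1, while C6 is drawn with a single bond to N1.

B: So C3, N7, C6 and N1 are the reacting atoms, and they make a ring of four atoms at the transition state. What would someone say who had only the drawings?

A: The forecaster reasoned that the lone pair of N7 should attack C6 as the natural site for a nucleophile in the cumulated unit. It expected the bond from N7 to C3 to give way only once the new bond had developed. The forecaster concluded that the two events would be separated along one saddle, so that the path would run in two stages.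

B: And the position of the saddle point?

A: The forecaster judged that reactant and product should be close in stability, so it expected a central transition state. For the height, it argued that the amino group would have to give up its conjugation with the carbonyl group and that the ring of four would be costly, so that the activation should be demanding.

B: Good. Now walk along the path. Conventions before anything else.

A: For the energies, what follows is electronic energy at B3LYP-D3(BJ)/def2-SVP in the gas phase wherever nothing else is named, with each barrier counted from the minimum at the reactant end of the path. For the bonds, bond orders are Wiberg bond orders in the IAO basis and charges are IAO charges.

B: Where do N7 and its two carbon partners stand on the reactant side of the stretch?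

A: In the calculation, 25% into the stretch of the path in which the bonds change, the electronic energy at B3LYP-D3(BJ)/def2-SVP in the gas phase stands at 22.0 kcal/mol above the minimum at the reactant end of the path; N7-C6 is 2.59 Å long (bond order 0.02), C3-N7 is 1.46 Å long (0.97).

B: Next I want the top of the profile.

A: The computed path passes over a barrier of 37.2 kcal/mol in electronic energy above the minimum at the reactant end of the path at B3LYP-D3(BJ)/def2-SVP in the gas phase. A single-point refinement on the same geometry yields a barrier of 35.9 kcal/mol in electronic energy above the minimum at the reactant end of the path at ωB97M-V/def2-TZVP//B3LYP-D3(BJ)/def2-SVP in the gas phase.

B: How does that sit with the blind number?

A: The blind forecast of 36.0 kcal/mol for the barrier in electronic energy above the minimum at the reactant end of the path at B3LYP-D3(BJ)/def2-SVP in the gas phase lies 1.2 kcal/mol under the calculated value and counts as a hit.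

B: Where on the stretch is that top?

A: By the path analysis, the transition state lies at 48% of the stretch of the path in which the bonds change. On its character, the blind forecast that the transition state would be central does not hold: judged by how far the bond changes have come, the transition state is early.

B: Then look beyond the saddle, at the same two bonds of N7.

A: There, 75% into the stretch of the path in which the bonds change, the electronic energy at B3LYP-D3(BJ)/def2-SVP in the gas phase stands at 14.2 kcal/mol above the minimum at the reactant end of the path; N7-C6 is 1.45 Å long (bond order 0.98), C3-N7 is 2.28 Å long (0.08).

B: Does the amino group arrive and leave in a settled sequence?

A: The two midpoints are what the calculation offers: N7-C6 reaches half of its change at 51% of the stretch of the path in which the bonds change, and C3-N7 reaches half of its change at 58% of that stretch. Now the sequence. The blind forecast that N7-C6 would change before C3-N7 along the path has the numbers leaning in its favour: they put N7-C6 ahead, though not by enough on every measure for a firm call.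

B: That leaves the shape of the whole path.

A: The forecast that the path would run in two stages holds: the path runs in two stages through a single transition state, with no minimum between them.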